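What happens between these two molecules, bond by bond, and how high is the barrier of the step?

The ring of atoms in which the bonds change can be read from the reaction as drawn: `C[C:3]([CH:8]=[CH2:1])=[CH2:2].c1ccc([CH:6]=[S:9])cc1>>C[C:3]1=[CH:8][CH2:1][S:9][C@H:6](c2ccccc2)[CH2:2]1`. As drawn, from left to right, this step is a hetero-Diels-Alder reaction of a diene with a thiocarbonyl compound. At the saddle point the reacting atoms form a ring of six atoms, C1, C8, C3, C2, C6 and S9, and its shape is exo, with phenyl as the reference group.

The diene `[CH2:1]=[CH:8][C:3](=[CH2:2])C` is a chain of four carbons, C1, C8, C3 and C2, with double bonds at C8-C1 and C2-C3. C3 carries a methyl group, C8 carries one hydrogen, and C1 and C2 are methylene ends. The thiocarbonyl compound `[S:9]=[CH:6]c1ccccc1` has a carbon-sulfur double bond, C6-S9, and C6 bears a phenyl group and one hydrogen.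

Two bonds form: C2-C6 joins one methylene end to the thiocarbonyl carbon, and C1-S9 joins the other methylene end to sulfur. C6-S9 drops to a single bond, C2-C3 drops to a single bond, C8-C1 drops to a single bond, and C3-C8 rises to a double bond. The new ring of the product `C[C:3]1=[CH:8][CH2:1][S:9][C@H:6](c2ccccc2)[CH2:2]1` holds five carbons and one sulfur, and C6, bonded to S9, C2, phenyl and one hydrogen, is now a stereocentre.

Measured from the separated molecules, the two barriers share one level, B3LYP-D3(BJ)/def2-SVP in the gas phase, which also gave geometries and harmonic frequencies; in this class two molecules meet at the saddle point. At absolute zero the vibrations still hold energy, the zero-point energy; its change up to the saddle point corrects the electronic barrier. This step has an electronic barrier of 4.8 kcal/mol; with zero-point energy it stands at 5.8 kcal/mol: a correction of +1.0 kcal/mol. The corrections of 148 counted steps of the class have a median of +1.4 kcal/mol; four fifths lie from +0.9 kcal/mol to +1.8 kcal/mol; the step told here lies inside that range. The class's lesson for a further step: electronic barrier plus 1.4 kcal/mol for the barrier with zero-point energy; a margin of 0.5 kcal/mol covered at least four in five counted steps. This step's own sum, 6.2 kcal/mol, misses the computed 5.8 kcal/mol by 0.4 kcal/mol: inside the margin.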